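Before trusting any barrier, look at what is drawn: `F[C:4](=[CH2:5])/[CH:6]=[CH:7]/COC/[CH:8]=[CH:3]/F>>F[C:4]1=[CH:6][C@@H:7]2COC[C@H:8]2[C@H:3](F)[CH2:5]1`. What can be read from this without a calculation? C4 bears a fluorine atom and is double-bonded to C5, a bare methylene end. C4 is also joined to C6, and C6 is double-bonded to C7. C3 bears the second fluorine atom and is double-bonded to C8. C7 and C8 each carry a methylene group, and these two methylene groups are joined through one oxygen atom. Two bonds form, C5-C3 and C7-C8. C4-C6 rises to a double bond, and C5-C4, C6-C7 and C3-C8 each drops to a single bond. The product holds a six-membered carbon ring fused to a five-membered ring that contains the oxygen atom.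

As drawn, from left to right, this step is an intramolecular Diels-Alder reaction.

The saddle point and the minima on both sides were optimised at B3LYP-D3(BJ)/def2-SVP, and the transition state is trans. Each further level is a single point on those structures. What has to be known? How high is the barrier at each level, and how far does each value stand from the one at the geometry's own level?

Unless something else is named, barriers are counted from the reactant at its lowest located minimum and given in electronic energy, in the gas phase, at B3LYP-D3(BJ)/def2-SVP. For this step the calculation arrives at a barrier of 28.3 kcal/mol at B3LYP-D3(BJ)/def2-SVP in the gas phase, in electronic energy, above the reactant at its lowest located minimum. Two of the single points share one basis set. The first of this pair returns a barrier of 33.9 kcal/mol at B3LYP/6-31G(d)//B3LYP-D3(BJ)/def2-SVP in the gas phase, in electronic energy, above the reactant at its lowest located minimum. The second of the pair comes to a barrier of 27.9 kcal/mol at B3LYP-D3(BJ)/6-31G(d)//B3LYP-D3(BJ)/def2-SVP in the gas phase, in electronic energy, above the reactant at its lowest located minimum. The basis set alone differs in the next level, which gives a barrier of 30.2 kcal/mol at B3LYP-D3(BJ)/def2-TZVP//B3LYP-D3(BJ)/def2-SVP in the gas phase, in electronic energy, above the reactant at its lowest located minimum. A different functional on the geometry's own basis set yields a barrier of 26.2 kcal/mol at PBE0-D3(BJ)/def2-SVP//B3LYP-D3(BJ)/def2-SVP in the gas phase, in electronic energy, above the reactant at its lowest located minimum. Functional and basis set both differ in the final level, with a barrier of 33.6 kcal/mol at ωB97X-D/def2-TZVP//B3LYP-D3(BJ)/def2-SVP in the gas phase, in electronic energy, above the reactant at its lowest located minimum.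

What of the far end of the path, the product? The calculation has a reaction energy of -34.1 kcal/mol at B3LYP-D3(BJ)/def2-SVP in the gas phase, in electronic energy, between the reactant and the product, each at its lowest located minimum. The pair with the shared basis set gives a reaction energy of -30.1 kcal/mol at B3LYP/6-31G(d)//B3LYP-D3(BJ)/def2-SVP in the gas phase, in electronic energy, between the reactant and the product, each at its lowest located minimum, and then a reaction energy of -34.6 kcal/mol at B3LYP-D3(BJ)/6-31G(d)//B3LYP-D3(BJ)/def2-SVP in the gas phase, in electronic energy, between the reactant and the product, each at its lowest located minimum. The next level gives a reaction energy of -29.0 kcal/mol at B3LYP-D3(BJ)/def2-TZVP//B3LYP-D3(BJ)/def2-SVP in the gas phase, in electronic energy, between the reactant and the product, each at its lowest located minimum. The different functional yields a reaction energy of -44.2 kcal/mol at PBE0-D3(BJ)/def2-SVP//B3LYP-D3(BJ)/def2-SVP in the gas phase, in electronic energy, between the reactant and the product, each at its lowest located minimum. The final level stands at a reaction energy of -37.3 kcal/mol at ωB97X-D/def2-TZVP//B3LYP-D3(BJ)/def2-SVP in the gas phase, in electronic energy, between the reactant and the product, each at its lowest located minimum.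

That leaves the question of distance for the barrier, level by level. Taking the levels in the same order, with B3LYP-D3(BJ)/def2-SVP as the reference, B3LYP/6-31G(d)//B3LYP-D3(BJ)/def2-SVP gives a barrier, counted from the reactant at its lowest located minimum, that is 5.6 kcal/mol higher, in electronic energy in the gas phase. For the second of the pair, with B3LYP-D3(BJ)/def2-SVP as the reference, B3LYP-D3(BJ)/6-31G(d)//B3LYP-D3(BJ)/def2-SVP moves the barrier, counted from the reactant at its lowest located minimum, by no more than 0.4 kcal/mol, in electronic energy in the gas phase: the two values count as about the same. As for the level that differs in basis set alone, with B3LYP-D3(BJ)/def2-SVP as the reference, B3LYP-D3(BJ)/def2-TZVP//B3LYP-D3(BJ)/def2-SVP gives a barrier, counted from the reactant at its lowest located minimum, that is 1.9 kcal/mol higher, in electronic energy in the gas phase. On the different functional, with B3LYP-D3(BJ)/def2-SVP as the reference, PBE0-D3(BJ)/def2-SVP//B3LYP-D3(BJ)/def2-SVP gives a barrier, counted from the reactant at its lowest located minimum, that is 2.1 kcal/mol lower, in electronic energy in the gas phase. Finally, with B3LYP-D3(BJ)/def2-SVP as the reference, ωB97X-D/def2-TZVP//B3LYP-D3(BJ)/def2-SVP gives a barrier, counted from the reactant at its lowest located minimum, that is 5.3 kcal/mol higher, in electronic energy in the gas phase.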